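`CC(=O)[C:2]#[N+:4][O-:8].N#C[C:9]1=[CH:7]CCC1=O`

The ring in which everything happens has five atoms: C2, N4 and O8 from the one partner, C7 and C9 from the other. The three-atom piece comes from `CC(=O)[C:2]#[N+:4][O-:8]`, where an acetyl group sits on C2, C2 is drawn with a triple bond to N4, and N4 carries the formal positive charge against the negative one on O8. The two-atom piece is the ring double bond of `N#C[C:9]1=[CH:7]CCC1=O`, a cyclopentenone in which C9 bears the cyano group and stands next to the ketone carbon, while C7 carries a hydrogen and is joined to a methylene group.

The product is `CC(=O)[C:2]1=[N:4][O:8][C@:9]2(C#N)C(=O)CC[C@H:7]12`. Reading it against the starting materials, C2-C7 forms and O8-C9 forms, so a new five-membered ring is fused onto the cyclopentanone. In the drawing, C2-N4 drops to a double bond and C7-C9 drops to a single bond. C9 ends up as a carbon with four non-hydrogen neighbours: O8, C7, the cyano group and the ketone carbon.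

For someone planning this cycloaddition, three things are open. How high is the climb? Where along the bond changes does its top lie? And do the carbon-carbon bond and the carbon-oxygen bond close side by side, or one after the other?

Two conventions are needed to follow the path. On energies, unless something else is named, an energy here is an electronic energy at B3LYP-D3(BJ)/def2-SVP in the gas phase, and a barrier is counted from the complex of the two partners. On bonding, the bond orders are of Wiberg's kind, in the IAO basis.

The place to start is the reactant end of the path, looking at the two gaps that have to close, from C2 to C7 and from O8 to C9. In the calculation, 2% into the stretch of the path in which the bonds change, the electronic energy at B3LYP-D3(BJ)/def2-SVP in the gas phase stands at 10.7 kcal/mol above the complex of the two partners; C2-C7 is 2.45 Å long (bond order 0.08), O8-C9 is 2.80 Å long (0.03).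

Next to look at is the top of the energy profile, with the same two gaps in view. How far apart are the atoms there, and how much bonding is there across each gap? Where the energy peaks, 28% into that stretch the energy stands at 15.6 kcal/mol; C2-C7 is 2.07 Å long (bond order 0.35), O8-C9 is 2.58 Å long (0.13). As for the position of the saddle point, the transition state comes at 28% of the stretch of the path in which the bonds change.

That settles the height on the path's own terms: the computed profile has a barrier in electronic energy above the complex of the two partners at B3LYP-D3(BJ)/def2-SVP in the gas phase that comes to 15.6 kcal/mol. A second energy evaluation on the same geometries yields a barrier in electronic energy above the complex of the two partners at ωB97M-V/def2-TZVP//B3LYP-D3(BJ)/def2-SVP in the gas phase that comes to 18.9 kcal/mol.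

What remains is the question of sequence on the way to the product, where both gaps must close to ordinary bond lengths. Do the two new bonds keep pace with each other? Following the bond orders through the whole stretch, along the path O8-C9 lags behind C2-C7.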